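`[H]/N=[CH:1]/[C:8](=C)/[CH:5]=[N:2]/N`

I start with the ring of the reacting atoms at the saddle point: four atoms, C1, C8, C5 and N2. The step as drawn is `[H]/N=[CH:1]/[C:8](=C)/[CH:5]=[N:2]/N>>[H]/N=[CH:1]/[N:2](N)[CH:5]=[C:8]=C`. I read the left side. C8 carries C1, C5 and a methylene end. C5 is doubly bonded to N2, and N2 carries an amino group. C1 is doubly bonded to the other imine nitrogen. Now the right side. N2 is bonded to C1, C5 and the amino nitrogen, and C5, C8 and the methylene carbon form a chain with two double bonds. C1-N2 forms. C8-C1 breaks. C8-C5 rises to a double bond. C5-N2 drops to a single bond. C1 has moved from C8 to N2, and it keeps its double bond to the imine nitrogen.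

The saddle point and the minima on both sides were optimised at B3LYP-D3(BJ)/def2-SVP. Every other level is a single point on those structures. Three questions stand open. How high is the barrier at each level? What does the reaction energy come to? How far does the barrier shift from one level to the next?

Energies are given in electronic energy at B3LYP-D3(BJ)/def2-SVP in the gas phase, unless something else is named, and a barrier is counted from the minimum at the reactant end of the path. I begin with the level of the optimisation, which gives a barrier in electronic energy above the minimum at the reactant end of the path at B3LYP-D3(BJ)/def2-SVP in the gas phase that comes to 68.8 kcal/mol. Beside it stands a reaction energy of 17.3 kcal/mol in electronic energy between the minima at the two ends of the path at B3LYP-D3(BJ)/def2-SVP in the gas phase. What does the dispersion term do to the barrier? At B3LYP-D3(BJ)/def2-SVP, in electronic energy, the D3(BJ) dispersion term moves the barrier, counted from the minimum at the reactant end of the path, by 0.3 kcal/mol, which counts as about the same.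

Next I take the first single point. The calculation arrives at a barrier in electronic energy above the minimum at the reactant end of the path at B3LYP/def2-SVP//B3LYP-D3(BJ)/def2-SVP in the gas phase that comes to 69.1 kcal/mol. Its counterpart for the two ends is a reaction energy of 17.1 kcal/mol in electronic energy between the minima at the two ends of the path at B3LYP/def2-SVP//B3LYP-D3(BJ)/def2-SVP in the gas phase.

Two levels remain, and I take them one at a time. The same saddle point now comes out with a barrier in electronic energy above the minimum at the reactant end of the path at M06-2X/def2-TZVP//B3LYP-D3(BJ)/def2-SVP in the gas phase that comes to 68.7 kcal/mol. For the ends of the step I write down a reaction energy of 15.0 kcal/mol in electronic energy between the minima at the two ends of the path at M06-2X/def2-TZVP//B3LYP-D3(BJ)/def2-SVP in the gas phase. Now the shift. Set against B3LYP-D3(BJ)/def2-SVP, M06-2X/def2-TZVP//B3LYP-D3(BJ)/def2-SVP moves the barrier, counted from the minimum at the reactant end of the path, by 0.1 kcal/mol, which counts as about the same, both in electronic energy in the gas phase.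

One single point is left. I note a barrier in electronic energy above the minimum at the reactant end of the path at ωB97M-V/def2-TZVP//B3LYP-D3(BJ)/def2-SVP in the gas phase that comes to 69.0 kcal/mol. Next to it goes a reaction energy of 16.4 kcal/mol in electronic energy between the minima at the two ends of the path at ωB97M-V/def2-TZVP//B3LYP-D3(BJ)/def2-SVP in the gas phase. One shift is still open. Set against B3LYP-D3(BJ)/def2-SVP, ωB97M-V/def2-TZVP//B3LYP-D3(BJ)/def2-SVP moves the barrier, counted from the minimum at the reactant end of the path, by 0.2 kcal/mol, which counts as about the same, both in electronic energy in the gas phase.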